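The first thought on seeing these structures is of two molecules closing into one ring: `CC(C)/[CH:6]=[S+:4]/[O-:7].c1csc([CH:3]=[CH2:9])n1>>CC(C)[C@H:6]1[S:4][O:7][C@@H:3](c2nccs2)[CH2:9]1`. The step drawn here, read from left to right, is a 1,3-dipolar cycloaddition of a sulfine (a thiocarbonyl oxide) to an alkene. Partner A is `CC(C)/[CH:6]=[S+:4]/[O-:7]`, which bears S4, C6 and O7, and partner B is `[CH2:9]=[CH:3]c1nccs1`, which bears C3 and C9. In partner A the isopropyl group stands on C6, and S4 links C6 to O7. In partner B the thiazole ring stands on C3, and C9 is a methylene end. Two bonds form, C6-C9 and O7-C3, and the product is a five-membered ring in which S4 and O7 are neighbours.

The forecaster reasoned that both bonds would form at once and that no bond would break. It expected the barrier to be set by the freedom lost in bringing two molecules together. It also expected a cost for the distortion needed to bend partner A and to pyramidalize the alkene carbons. The forecaster thought that conjugation with the thiazole ring would make C9 the nucleophilic end of the alkene. It judged that C3 would be the carbon best able to carry positive character. In the forecaster's view C6 would be the electrophilic end of partner A and O7 its electron-rich terminus. The forecaster concluded that C6 would reach for C9 ahead of the approach of O7 to C3. A carbon-carbon bond more advanced than the carbon-oxygen bond should therefore mark the transition state. The forecaster reasoned that two new sigma bonds at the cost of two pi bonds would release a great deal of energy. It thought that this release should bring the transition state forward on the path. It argued that the asynchrony and the organizing of two partners would raise the free-energy cost. The forecaster concluded that the transition state would be central. It then guessed a value for the barrier and one length for each forming bond.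

The optimised structure of the saddle point carries a single imaginary frequency of 354i cm-1, and the path has a single stage. The transition state is endo, and its reacting atoms form a ring of five atoms. The saddle point has C6-C9 measuring 2.07 Å at the transition state, and the forecast of 2.20 Å for C6-C9 was 0.13 Å too long, which counts as a hit. It also has O7-C3 measuring 2.55 Å, and the forecast of 2.60 Å for O7-C3 was 0.05 Å too long, which counts as a hit. The finished ring has C6-C9 measuring 1.55 Å at the product end of the path and O7-C3 measuring 1.42 Å.

How far have the bonds come at the saddle point? By bond order is meant the Wiberg bond order in the IAO basis, by charge the IAO charge, at B3LYP-D3(BJ)/def2-SVP. The two new contacts stand at C6-C9 with a bond order of 0.47 at the transition state and O7-C3 with a bond order of 0.16. Three bonds of the starting structures are also in play, with C6-S4 with a bond order of 1.26, C9-C3 with a bond order of 1.45 and S4-O7 with a bond order of 1.20. C6-C9 has made 46% of its change in bond order, and O7-C3 has made 16% of its change in bond order. The two forming bonds have made 31% of their change in bond order on average, with a synchronicity of 0.51 at the transition state. The blind forecast that the transition state would be central does not hold: the transition state is early.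

How is charge shared between the partners at that point? Partner B has given up 0.03 e of charge at the transition state, and partner A has taken up 0.03 e of charge at the transition state. The frontier orbitals come next: the gap from the HOMO of partner B to the LUMO of partner A at B3LYP-D3(BJ)/def2-SVP, 4.4 eV, is smaller than the gap from the HOMO of partner A to the LUMO of partner B at B3LYP-D3(BJ)/def2-SVP, 5.1 eV.

Energies enter here: unless something else is named, an energy here is a free energy (harmonic, 1 atm) at B3LYP-D3(BJ)/def2-TZVP on geometries from B3LYP-D3(BJ)/def2-SVP in the gas phase, and a barrier is counted from the separated molecules. Each partner pays for its new shape, and the electronic distortion energy of partner A at B3LYP-D3(BJ)/def2-SVP in the gas phase, 13.7 kcal/mol, is larger than that of partner B, 8.7 kcal/mol. Against this stands an electronic interaction energy of -21.2 kcal/mol between the two distorted partners at the transition state at B3LYP-D3(BJ)/def2-SVP in the gas phase. Between the two sides of the step stands a reaction energy in free energy (harmonic, 1 atm) between the separate, relaxed molecules of the two sides at B3LYP-D3(BJ)/def2-TZVP//B3LYP-D3(BJ)/def2-SVP in the gas phase that comes to -6.0 kcal/mol.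

How high is the barrier? Keeping the structures of the saddle point and of the minima on both sides as B3LYP-D3(BJ)/def2-SVP gave them, the barrier in free energy (harmonic, 1 atm) above the separated molecules in the gas phase is 16.3 kcal/mol at B3LYP-D3(BJ)/def2-SVP, 20.8 kcal/mol at M06-2X/6-31G(d), 28.5 kcal/mol at ωB97M-V/def2-TZVP, 25.7 kcal/mol at ωB97X-D/6-311+G(d,p) and 25.1 kcal/mol at B3LYP-D3(BJ)/def2-TZVP. The blind forecast of 27.0 kcal/mol for the barrier in free energy (harmonic, 1 atm) above the separated molecules at B3LYP-D3(BJ)/def2-TZVP//B3LYP-D3(BJ)/def2-SVP in the gas phase was 1.9 kcal/mol too high, which counts as a hit.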